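Student: Can you walk me through what the bonds do when these two molecules react?

Tutor: Let us start with the drawing: `CC(=O)/[CH:5]=[N+:6](/C)[O-:2].C[C:9](C1CC1)=[CH2:7]>>CC(=O)[C@H:5]1[N:6](C)[O:2][CH2:7][C@@:9]1(C)C1CC1`. Take C5: it carries one hydrogen and an acetyl group, a carbonyl group with a methyl group on it, and a double bond joins it to N6. N6 carries a methyl group and a positive formal charge, and it is bonded to O2, which has a negative formal charge. Now the other molecule: C9 carries a methyl group and a cyclopropyl ring of three carbons, and a double bond joins it to C7, a methylene end.

The step drawn here, read from left to right, is a 1,3-dipolar cycloaddition of a nitrone to an alkene.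

Two bonds form, and the drawing names them: C5-C9 and O2-C7. C5-N6 drops to a single bond, and C9-C7 drops to a single bond. The product `CC(=O)[C@H:5]1[N:6](C)[O:2][CH2:7][C@@:9]1(C)C1CC1` holds a ring of five atoms. In it the acetyl group stays on C5, and N6 keeps its methyl group and stays bonded to C5 and to O2. N6 and O2 no longer carry a formal charge, and C9 now bears the methyl group, the cyclopropyl ring, C5 and C7. The transition state in the calculation has the endo shape, with the carbonyl of the acetyl group s-trans to the C5-N6 double bond.

A word on what the numbers mean: unless something else is named, an energy here is an electronic energy at B3LYP-D3(BJ)/def2-SVP in the gas phase and a barrier is counted from the complex of the two partners. Likewise, by bond order is meant the Wiberg bond order in the IAO basis, by charge the IAO charge.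

The atoms to watch along the path are the pairs that end up bonded, C5 with C9 and O2 with C7. Where does the transition state lie? 52% of the stretch of the path in which the bonds change lies before the transition state. How far have the two forming bonds come there? The two forming bonds have made 43% of their change in bond order at the transition state, on average: by that measure (under 40% early, over 60% late) it is central; where it lies on the way, in per cent of the stretch, is another measure. Look at C5 and C9, and at O2 and C7: the point at 52% of the stretch of the path in which the bonds change has an electronic energy at B3LYP-D3(BJ)/def2-SVP in the gas phase of 20.1 kcal/mol above the complex of the two partners, with 2.22 Å for C5-C9 (bond order 0.38), 1.99 Å for O2-C7 (0.44).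

How high is the barrier? The calculation gives a barrier of 20.1 kcal/mol above the complex of the two partners, in electronic energy at B3LYP-D3(BJ)/def2-SVP in the gas phase. Beside it stands a barrier of 23.2 kcal/mol above the complex of the two partners, in electronic energy at ωB97M-V/def2-TZVP//B3LYP-D3(BJ)/def2-SVP in the gas phase. The path runs in one stage.

Turn then to C5-C9 and O2-C7 once more: the point at 99% of the stretch of the path in which the bonds change has an electronic energy at B3LYP-D3(BJ)/def2-SVP in the gas phase of 7.1 kcal/mol below the complex of the two partners, with 1.69 Å for C5-C9 (bond order 0.87), 1.49 Å for O2-C7 (0.92).

From the point at 99% of that stretch the energy has 9.2 kcal/mol yet to fall to the minimum at the product end of the path. The step has a reaction energy that comes to -16.3 kcal/mol between the minima at the two ends of the path, in electronic energy at B3LYP-D3(BJ)/def2-SVP in the gas phase.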